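What actually changes, atom by atom, when this azide closes onto its pyridine ring?

Start with the drawing and with what sits at the reacting atoms: `CCOc1cc[c:2]([N:9]=[N+:5]=[N-:6])[n:1]c1>>CCOc1cc[c:2]2[n:9][n:5][n:6][n:1]2c1`. The step drawn here, read from left to right, is an azide-tetrazole ring closure.

On the left stands a pyridine ring with two substituents. C2 carries the azide chain through N9, and the chain runs N9, N5, N6, with a formal plus charge on N5 and a formal minus charge on N6. N1 is the ring nitrogen bonded to C2, and as drawn it holds two ring bonds and no substituent. Its other ring neighbour is a carbon bearing one hydrogen, and the ring atom beyond that one carries the ethoxy group. N6, the end of the chain, is bonded to N5 alone.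

On the right stands a fused bicycle with no formal charges, in which a five-membered ring of one carbon and four nitrogens shares an edge with a six-membered ring. The new ring runs C2, N9, N5, N6, N1, and the shared edge is C2-N1. One bond forms, N1-N6, and no bond breaks. N1 now holds three bonds, all within rings, and C2-N9 gains double-bond character.

Electronic energies in the gas phase are used throughout; reaction energies are differences between the reactant and the product, each at its lowest located minimum; the geometries come from B3LYP-D3(BJ)/def2-SVP and stay the same at both levels. From B3LYP-D3(BJ)/def2-SVP to ωB97M-V/def2-TZVP this step's reaction energy goes from 0.8 kcal/mol to -5.4 kcal/mol: the reaction energy shifts by -6.2 kcal/mol; the reaction energy's sign turns between the two levels. For this class (401 counted steps), the median shift is -5.7 kcal/mol and eight of ten fall between -6.2 kcal/mol and -5.1 kcal/mol; among those counted, this step lies at the lower end of that span. For a further step in this class, the reaction energy at ωB97M-V/def2-TZVP is estimated as the one at B3LYP-D3(BJ)/def2-SVP less 5.7 kcal/mol, give or take 0.6 kcal/mol (how far the span above reaches from its median); that margin is on the change of level alone. On this step: 0.8 kcal/mol less 5.7 kcal/mol gives -4.9 kcal/mol; at ωB97M-V/def2-TZVP the calculation gives -5.4 kcal/mol, a gap of 0.5 kcal/mol, inside the margin.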